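Bonds to make and break in `CCO/[C:6]([CH3:1])=[CH:7]/[CH:3]=[O:8]>>CCO[C:6](=[CH2:1])/[CH:7]=[CH:3]\[OH:8]`: H1-O8 forms and H1-C1 breaks. The reactant `CCO/[C:6]([CH3:1])=[CH:7]/[CH:3]=[O:8]` has an ethoxy group and the methyl carbon C1 on C6, with C6 double-bonded to C7, then C3 and the carbonyl oxygen O8 at the end of the chain. Walking along that chain from the old home of H1 to its new one: C1-C6 rises to a double bond, C6-C7 drops to a single bond, C7-C3 rises to a double bond and C3-O8 drops to a single bond. The product `[CH2:1]=[C:6](/[CH:7]=[CH:3]\[OH:8])OCC` keeps the ethoxy group on C6, carries the former H1 on O8 and has C1 as a methylene end. As drawn, from left to right, this step is a [1,5] sigmatropic shift of hydrogen from a methyl group, cis to the carbonyl group, to the oxygen of an enone or enal, giving a dienol. No carbon or oxygen atom changes its heavy-atom neighbours; H1 alone moves.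

Open questions for me: how high is the saddle point for this transfer, where does the product lie relative to the reactant, and how much do those two numbers differ from level to level? The saddle point and the minima on both sides were optimised at B3LYP-D3(BJ)/def2-SVP; every other level below is a single point on those structures. Unless something else is named, barriers are counted from the reactant at its lowest located minimum and given in electronic energy, in the gas phase, at B3LYP-D3(BJ)/def2-SVP. For moving H1 from C1 to O8 the calculation gives a barrier of 28.3 kcal/mol in electronic energy above the reactant at its lowest located minimum at B3LYP-D3(BJ)/def2-SVP in the gas phase. The whole step, reactant to product, comes out with a reaction energy of 9.0 kcal/mol in electronic energy between the reactant and the product, each at its lowest located minimum at B3LYP-D3(BJ)/def2-SVP in the gas phase.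

Next on my list is M06-2X/6-311+G(d,p), the one with a basis set of its own here. For the same transfer of H1 this single point has a barrier of 30.6 kcal/mol in electronic energy above the reactant at its lowest located minimum at M06-2X/6-311+G(d,p)//B3LYP-D3(BJ)/def2-SVP in the gas phase. For the step overall, I note a reaction energy of 7.2 kcal/mol in electronic energy between the reactant and the product, each at its lowest located minimum at M06-2X/6-311+G(d,p)//B3LYP-D3(BJ)/def2-SVP in the gas phase. From B3LYP-D3(BJ)/def2-SVP to M06-2X/6-311+G(d,p)//B3LYP-D3(BJ)/def2-SVP the barrier, counted from the reactant at its lowest located minimum, rises by 2.3 kcal/mol; both barriers are in electronic energy in the gas phase.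

The remaining two levels carry one basis set between them. I take them one after the other, PBE0-D3(BJ)/def2-TZVP and then ωB97X-D/def2-TZVP. The first of these assigns the transfer of H1 a barrier of 26.9 kcal/mol in electronic energy above the reactant at its lowest located minimum at PBE0-D3(BJ)/def2-TZVP//B3LYP-D3(BJ)/def2-SVP in the gas phase. Its figure for the overall step is a reaction energy of 8.8 kcal/mol in electronic energy between the reactant and the product, each at its lowest located minimum at PBE0-D3(BJ)/def2-TZVP//B3LYP-D3(BJ)/def2-SVP in the gas phase. From B3LYP-D3(BJ)/def2-SVP to PBE0-D3(BJ)/def2-TZVP//B3LYP-D3(BJ)/def2-SVP the barrier, counted from the reactant at its lowest located minimum, falls by 1.4 kcal/mol; both barriers are in electronic energy in the gas phase. The second assigns the transfer a barrier of 30.7 kcal/mol in electronic energy above the reactant at its lowest located minimum at ωB97X-D/def2-TZVP//B3LYP-D3(BJ)/def2-SVP in the gas phase. For reactant against product it has a reaction energy of 10.0 kcal/mol in electronic energy between the reactant and the product, each at its lowest located minimum at ωB97X-D/def2-TZVP//B3LYP-D3(BJ)/def2-SVP in the gas phase. From B3LYP-D3(BJ)/def2-SVP to ωB97X-D/def2-TZVP//B3LYP-D3(BJ)/def2-SVP the barrier, counted from the reactant at its lowest located minimum, rises by 2.4 kcal/mol; both barriers are in electronic energy in the gas phase.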